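How far has the one new bond come at the top of the climb in `C[C:1](=[CH2:6])[N-:2][N+:3]#[C:7]c1ccccc1>>C[C:1]1=[N:2][N:3]=[C:7](c2ccccc2)[CH2:6]1`? As drawn, from left to right, this step is a 1,5-electrocyclisation of an N-vinyl nitrile imine. Start with the left side. C1 carries a methyl group, a double bond to the methylene end C6, and a single bond to N2, which bears the negative charge. N3 bears the positive charge, sits next to N2 and is triple-bonded to C7, and C7 holds the phenyl ring. The product on the right has a five-membered ring with both nitrogens in it. One bond forms, C7-C6, between the methylene end and the phenyl-bearing carbon. As drawn, N2-C1 rises to a double bond, C1-C6 drops to a single bond, and C7-N3 drops to a double bond. That leaves four questions. How close do the two ring-closing carbons get at the saddle point? How much of the redrawing has happened there? Does charge move between C6 and C7 on the way up? And what does the whole change cost?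

The optimised saddle structure has a single imaginary frequency of 423i cm-1 and a C7-C6 distance of 2.41 Å at the transition state. The finished ring has a C7-C6 distance of 1.51 Å at the product end of the path. By bond order is meant the Wiberg bond order in the IAO basis, by charge the IAO charge, at B3LYP-D3(BJ)/def2-SVP. The forming bond shows a bond order of 0.32 for C7-C6 at the transition state, and C7-C6 has covered 27% of the way to its product bond order. Around it, the same structure has a bond order of 1.30 for N2-C1, a bond order of 1.54 for C1-C6 and a bond order of 1.99 for C7-N3. The link between the nitrogens, drawn single on both sides, shows a bond order of 1.36 for N2-N3. Where on the path does this structure lie? The saddle point is early, and the path runs in one stage.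

Now the charges on the two closing carbons. The calculation starts from C6 with a charge of -0.39 e at the reactant end of the path and C7 with a charge of 0.05 e. The saddle point holds C6 with a charge of -0.39 e at the transition state and C7 with a charge of 0.05 e.

That leaves the cost. For the energies, the level is ωB97M-V/def2-TZVP//B3LYP-D3(BJ)/def2-SVP in the gas phase and the energies are given in free energy (harmonic, 1 M), unless something else is named; a barrier is counted from the minimum at the reactant end of the path. The climb comes out as a 14.2 kcal/mol barrier in free energy (harmonic, 1 M) above the minimum at the reactant end of the path at ωB97M-V/def2-TZVP//B3LYP-D3(BJ)/def2-SVP in the gas phase. The step ends with a reaction energy in free energy (harmonic, 1 M) between the minima at the two ends of the path at ωB97M-V/def2-TZVP//B3LYP-D3(BJ)/def2-SVP in the gas phase that comes to -47.9 kcal/mol.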